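Notes to self on one step: `Cc1cccc2c1N(CC[CH:8]=[CH2:3])C(/C(C2=O)=C/NC(C)(C)C)=O.c1c(F)ccc([C:6]#[N+:9][O-:4])c1>>[CH2:3]1[C@H:8]([O:4][N:9]=[C:6]1c1ccc(F)cc1)CCN1C(/C(=C/NC(C)(C)C)C(c2cccc(c21)C)=O)=O`

New bonds to make: C3-C6 and C8-O4. Nothing is drawn as breaking outright. Between the two sides, C3-C8 falls to a single bond and C6-N9 drops to a double bond. N9-O4 is drawn as a single line on both sides, with formal charges on N9 and O4 in the reactant and none on them in the product. As drawn, the step is a cycloaddition of a nitrile oxide to a terminal alkene.

Who sits where? C3 is the methylene end of the alkene and carries only hydrogens. C8 carries the two-carbon chain that runs to the ring nitrogen of the substrate. C6 carries the fluorophenyl ring, with fluorine para to the point of attachment. O4 is the terminal atom of the nitrile oxide. The product has a new five-membered ring on that chain.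

Open questions, taken one at a time. How long are the new bonds at the transition state? The optimised structure has 2.19 Å for C3-C6 and 2.33 Å for C8-O4 in the transition state. Next to that stand C3-C6 measuring 1.51 Å at the path's end and C8-O4 measuring 1.45 Å at the product end.

GFN2-xTB supplied charges and Wiberg bond orders. Which of the new bonds has come further at the saddle point? The computation finds a bond order of 0.26 for C3-C6 in the transition state, beside a bond order of 0.17 for C8-O4. And the bonds present in the reactants, C3-C8, C6-N9 and N9-O4? The same structure shows a bond order of 1.70 for C3-C8 at the transition state, a bond order of 2.06 for C6-N9 and a bond order of 1.37 for N9-O4.

Which partner gives charge and which takes it? The substrate has given up electron density at the transition state, and the fluorophenyl nitrile oxide has taken up electron density at the transition state.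

Now the energies: how high is the step, and where does it come out?

OrbMol v2 (a neural network potential) produced both geometries and energies. The potential stands in for ωB97M-V with def2-TZVPD. Geometries and energies both carry a correction from a small network trained on similar steps at the potential's target DFT level. Energies are gas-phase electronic energy, counted from the partners' complex. For this step the calculation returns a barrier that comes to 21.4 kcal/mol. Across the whole step there is a reaction energy that comes to -43.7 kcal/mol from one end of the path to the other. The barrier is counted from a single arrangement and conformer of the partners, and a lower one may exist.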